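The reactant side is a single open chain. A carbon drawn with a negative formal charge is double-bonded to a positively charged oxygen that carries a hydrogen. Next along the chain comes a methine carbon with a methyl group, then an alkene carbon with its own methyl group, and the alkene ends in an amino group.

`[H]/[O+:2]=[C-:7]/[CH:1](C)/[C:3](C)=C/N>>C[C:3](=C\N)/[C:7]([OH:2])=[CH:1]\C`

As drawn, C7-C3 forms and C3-C1 breaks, so the alkenyl group changes its point of attachment by one carbon, and the product is a dienol.

Reactant end of the path, transition state, product end: in that order, the labelled atoms' IAO charges, at B3LYP-D3(BJ)/def2-SVP, in e: O2 -0.39, -0.50, -0.49; C7 -0.08, -0.11, 0.19; C3 -0.05, -0.03, -0.12; C1 -0.11, -0.02, -0.21.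

O2 is the oxygen that bears the hydrogen, bonded to C7 and to nothing else of the carbon chain. The calculation finds that the largest shift toward negative charge among the labelled atoms on the way to the transition state is O2's: 0.11 e. O2 sits next to the C7-C3 bond, through C7, and is one atom further removed from C3-C1.

Most of the shift in charge on the labelled atoms comes after the transition state.

Once more in the order reactant end of the path, transition state, product end, the bonds that change have these Wiberg orders (IAO basis, at B3LYP-D3(BJ)/def2-SVP): C7-C3 0.13, 0.78, 1.05; C3-C1 0.95, 0.53, 0.01; C7-O2 1.35, 1.03, 1.02; C7-C1 1.03, 1.29, 1.76.

C3 is the methyl-bearing alkene carbon, the one atom common to both bonds that form or break. C1 is the methine carbon that it leaves, and C7 is the oxygen-bearing carbon that receives it. In the optimised saddle point at the transition state C7-C3, which forms, has gone through 70% of its change in bond order, the most among the bonds that form or break, and C3-C1, which breaks, through 45%, the least.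

Over the bonds that form or break (C7-C3 and C3-C1), and not over those that only change their order, the synchronicity at the transition state comes to 0.78; at 1 all of them would have gone through the same share of their change in bond order.

In the mode that belongs to the single imaginary frequency of 469i cm-1 at the transition state, C3-C1 has the largest share of the stretching of the two forming and breaking bonds: 88%.

For the passage of the alkenyl group from C1 to C7 the computed path shows a 26.0 kcal/mol barrier in electronic energy above the minimum at the reactant end of the path at ωB97M-V/def2-TZVP//B3LYP-D3(BJ)/def2-SVP in the gas phase.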